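`CC(=O)[N-:9][N+:8](C)=[CH2:7].C[C:5]#[CH:1]>>CC(=O)[N:9]1[N:8](C)[CH2:7][C:5](C)=[CH:1]1`

`CC(=O)[N-:9][N+:8](C)=[CH2:7].CS[C:5]#[CH:1]>>CS[C:5]1=[CH:1][N:9](C(C)=O)[N:8](C)[CH2:7]1`

The pair shown is made of two reactions of a single class: from left to right as drawn, a 1,3-dipolar cycloaddition of an azomethine imine to an alkyne each time.

The left-hand side of both reactions holds the same azomethine imine, `CC(=O)[N-:9][N+:8](C)=[CH2:7]`, with an acetyl group on N9, a methyl group on N8, and C7 as a methylene end double-bonded to N8. N8 carries a formal positive charge and N9 a formal negative charge. Its partner is a terminal alkyne with a triple bond between C5 and C1: `C[C:5]#[CH:1]` in the methyl member and `CS[C:5]#[CH:1]` in the methylthio member. The right-hand side of each reaction is a single molecule, `CC(=O)[N:9]1[CH:1]=[C:5](C)[CH2:7][N:8]1C` in the methyl member and `CS[C:5]1=[CH:1][N:9](C(C)=O)[N:8](C)[CH2:7]1` in the methylthio member, built on a five-membered ring of N9, N8, C7, C5 and C1. In both members, two bonds form: C7-C5 and N9-C1. C7-N8 drops to a single bond, C5-C1 drops to a double bond, and the formal charges on N8 and N9 are gone. The one group that is changed is a methyl group in the methyl member and a methylthio group, attached through sulfur, in the methylthio member. On both sides it sits directly on C5, an atom whose bonds change: an alkyne carbon on the left-hand side, a ring carbon on the right-hand side.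

The level B3LYP-D3(BJ)/def2-SVP and the gas phase are common to the four reaction energies; one definition serves both members: right-hand side less left-hand side, taken between the separate, relaxed molecules of the two sides; a difference of 1.0 kcal/mol or less is too close to call; above that, the lower reaction energy is the more negative or less positive one; reactants and products keep the structures optimised at B3LYP-D3(BJ)/def2-SVP, where their harmonic frequencies are computed as well; free energy is meant at 298.15 K, with each molecule as an ideal gas at 1 atm; where two molecules become one, the free motion of two is traded for vibration in one, and the entropy so lost puts the reaction energy in free energy above the electronic one.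

The methyl member has a reaction energy of -63.5 kcal/mol in electronic energy, the methylthio member one of -66.3 kcal/mol; the methylthio member's reaction energy is the lower of the two, by 2.8 kcal/mol.

In free energy the methyl member shows a reaction energy of -46.3 kcal/mol, the methylthio member one of -48.1 kcal/mol; the difference comes to 1.8 kcal/mol, and the lower value belongs to the methylthio member.

On paper, the methylthio member's reaction forwards and the methyl member's backwards add up to an exchange, whose energy is the methylthio member's reaction energy less the methyl member's.

From electronic energy to free energy, +17.2 kcal/mol is the shift of the methyl member's reaction energy and +18.2 kcal/mol that of the methylthio member's; the difference was -2.8 kcal/mol and becomes -1.8 kcal/mol: a change of 1.0 kcal/mol.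

Within the class (79 counted pairs from 92 reactions), a reaction energy shifts by 17.6 kcal/mol in the median, a difference by 0.7 kcal/mol (sizes only); eight in ten differences change by 1.1 kcal/mol at most; for the 55 pairs that can be ranked in electronic energy, the ranking in free energy is the same in 54, reversed in none and too close to call in 1; that count includes this pair.

On a further pair from this class, no correction is applied: the difference in electronic energy is taken over in free energy, and eight times out of ten that misses by 1.1 kcal/mol or less; the ranking is kept in 54 of 55 ranked pairs; one reaction energy alone shifts by 17.6 kcal/mol in the median, at least double the 0.7 kcal/mol of a difference; the accuracy of the harmonic treatment is not what these counts test.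

Carried over unchanged, this pair's difference would be off by 1.0 kcal/mol, within the 1.1 kcal/mol allowed; the ranking is the same both times: the methylthio member lies lower in electronic energy and in free energy.

How often such an estimate holds was counted on some computed cases of the class; for further cases it may hold less often.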